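In `COC(=O)[C:9](C)=[N+:6]=[N-:4].C1COC([C:8]#[N:5])O1>>COC(=O)[C@@:9]1(C)[N:6]=[N:4][N:5]=[C:8]1C1OCCO1`, C9 carries an ester group and a methyl group and is bound to N6, which is bound in turn to the terminal N4. C8 belongs to the cyano group, with N5 at its end, and its other neighbour is a ring carbon that bears two oxygen atoms. As drawn, from left to right, this step is a 1,3-dipolar cycloaddition of a diazo compound to a cyano group. Partner A is `COC(=O)[C:9](C)=[N+:6]=[N-:4]`, which bears N4, N6 and C9, and partner B is `[N:5]#[C:8]C1OCCO1`, which bears N5 and C8.

Two bonds form, C9-C8 and N4-N5, so a ring closes through C9, N6, N4, N5 and C8. In the product, C9-N6 is a single bond and C8-N5 a double bond. The ester group and the methyl group both stay on C9, and the ring carbon with its two oxygen atoms stays on C8. The drawing leaves several matters open. How long are the forming bonds at the saddle point, and how far has each come there? Which partner gives up electrons on the way? What does it cost to bend each partner into shape, how high is the barrier, and where does the step end?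

The reacting atoms form a ring of five atoms in the optimised saddle point, which has 1.97 Å for C9-C8 and 2.24 Å for N4-N5 at the transition state. Which of the two new bonds has come further? Bond orders are Wiberg bond orders in the IAO basis and charges are IAO charges, at B3LYP-D3(BJ)/def2-SVP. The structure has a C9-C8 bond order of 0.45 at the transition state and an N4-N5 bond order of 0.30, and at the transition state, N4-N5 is less advanced than C9-C8. The bonds already present in the partners stand at a C9-N6 bond order of 1.12 at the transition state, a C8-N5 bond order of 2.45 and an N6-N4 bond order of 2.36. Across the forming pair, the two forming bonds have made 38% of their change in bond order on average, and the transition state is early. The path has a single stage, with a synchronicity of 0.78 at the transition state.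

On the matter of electrons, partner A has given up 0.18 e of charge at the transition state, and partner B has taken up 0.18 e of charge at the transition state. At the end of the cyano group, the calculation has N5 with a charge of -0.23 e at the reactant end of the path and N5 with a charge of -0.30 e at the transition state.

The energies come next. What follows is electronic energy at ωB97M-V/def2-TZVP on geometries from B3LYP-D3(BJ)/def2-SVP in the gas phase, with each barrier counted from the separated molecules, wherever nothing else is named. The step faces a 19.4 kcal/mol barrier above the separated molecules, in electronic energy at ωB97M-V/def2-TZVP//B3LYP-D3(BJ)/def2-SVP in the gas phase. Turning to the cost of bending the two partners, the electronic distortion energy of partner B at B3LYP-D3(BJ)/def2-SVP in the gas phase, 12.2 kcal/mol, is smaller than that of partner A, 25.7 kcal/mol. The 25.7 kcal/mol of electronic energy to distort partner A, the 12.2 kcal/mol of electronic energy to distort partner B and the electronic interaction energy of -22.8 kcal/mol between them add up to the barrier of 15.1 kcal/mol in electronic energy above the separated molecules at B3LYP-D3(BJ)/def2-SVP in the gas phase. The step ends with a -13.1 kcal/mol reaction energy between the separate, relaxed molecules of the two sides, in electronic energy at ωB97M-V/def2-TZVP//B3LYP-D3(BJ)/def2-SVP in the gas phase.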